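Which bonds have to be made and broken in `C[C:5]#[N+:6][S-:2].FC(F)(F)[N:9]=[CH2:4]>>C[C:5]1=[N:6][S:2][CH2:4][N:9]1C(F)(F)F`, and what sits at the atoms that carry them?

The step drawn here, read from left to right, is a 1,3-dipolar cycloaddition of a nitrile sulfide to an imine.

Two bonds have to be made, C5-N9 and S2-C4, and both are new on the product side. No pair of atoms comes apart. The other two changes are drawn inside each partner: C5-N6 is triple on the left and double on the right, and N9-C4 drops to a single bond.

Now the molecules. On the left stands the nitrile sulfide, a chain of C5, N6 and S2 with a methyl group on C5. N6 bears a formal positive charge and S2 a formal negative one, and S2 has N6 as its one neighbour. Its partner is the imine, in which C4 is a methylene end with two hydrogens, doubly bonded to N9, and N9 carries a trifluoromethyl group. On the right stands a single molecule with no formal charges: a five-membered ring of one sulfur, two nitrogens and two carbons, in which C5 is joined to both N6 and N9, and S2 links N6 to C4.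

All energies are electronic energies in the gas phase; both levels are run on one set of geometries, from B3LYP-D3(BJ)/def2-SVP; a reaction energy is the difference between the separate, relaxed molecules of the two sides. This step's reaction energy is -43.0 kcal/mol at M06-2X/def2-TZVP and -47.4 kcal/mol at ωB97M-V/def2-TZVP: a shift of -4.4 kcal/mol. Among the 69 steps counted for this class, shifts run from -5.3 kcal/mol to -3.7 kcal/mol in eight cases of ten, with a median of -4.5 kcal/mol; this step, one of those counted, lies inside that span. For a further step in this class, its reaction energy at M06-2X/def2-TZVP less 4.5 kcal/mol stands for the one at ωB97M-V/def2-TZVP, allowing 0.8 kcal/mol, as far as that span reaches from the median; it is the shift's spread that the margin measures: how near either level comes to the true value is another matter. This step by the rule: -43.0 kcal/mol less 4.5 kcal/mol comes to -47.5 kcal/mol, where ωB97M-V/def2-TZVP gives -47.4 kcal/mol; the two values lie 0.1 kcal/mol apart, inside the margin.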